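In the reaction `CC(C)(C)[C:9]#[N+:1][N-:4][CH:3]=[C:10](C)[CH3:5]>>CC(C)(C)/[CH:9]=[N:1]/[N:4]=[CH:3]\[C:10](C)=[CH2:5]`, a tert-butyl group sits on C9, the nitrile carbon, which is triple-bonded to N1. N1 carries the formal positive charge and N4, bonded to it, carries the formal negative charge. N4 bears the vinyl group through C3, a carbon with one hydrogen, and the far vinyl carbon C10 carries two methyl groups, one of them C5, which holds H5. The step drawn here, read from left to right, is a [1,6] shift of hydrogen from a methyl group, cis to the dipole on the far carbon of the vinyl group, to the nitrile carbon of an N-vinyl nitrile imine, giving an azine. This shift is one of two rival steps of this nitrile imine, and this calculation does not show it to beat the other, ring closure to a 4H-pyrazole. The H5-C5 bond breaks and the H5-C9 bond forms. In the product `[CH2:5]=[C:10](C)/[CH:3]=[N:4]\[N:1]=[CH:9]\C(C)(C)C`, which carries no formal charge, C9 bears the former H5 and the tert-butyl group and is doubly bonded to N1, C5 is a methylene end doubly bonded to C10, C3-N4 is a new double bond, and C10-C3 is a single bond. Barriers from the reactant at its lowest located minimum, in electronic energy, in the gas phase, on geometries optimised at B3LYP-D3(BJ)/def2-SVP. This step's barrier is 28.1 kcal/mol at M06-2X/def2-TZVP and 26.5 kcal/mol at ωB97M-V/def2-TZVP: it moves by -1.6 kcal/mol. In its class 99 steps are computed alike, median move -1.9 kcal/mol; between -3.8 kcal/mol and -1.4 kcal/mol fall eight of ten moves: this step lies inside that span. The class's median added to the barrier at M06-2X/def2-TZVP estimates the barrier at ωB97M-V/def2-TZVP for a next step computed alike, 1.9 kcal/mol being the allowance: no fewer than eight of ten counted steps lay within the allowance. The bare distance between this step's two barriers is 1.6 kcal/mol; the class's median added gives a sum of 26.2 kcal/mol, 0.3 kcal/mol away: within the allowance. This step is one of the 99 steps counted.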